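Two bonds have to be made in `C[CH:4]=[N+:3]=[N-:2].C[C:5]#[C:9]C(F)(F)F>>C[C@H:4]1[N:3]=[N:2][C:9](C(F)(F)F)=[C:5]1C`: C4-C5 and N2-C9. The triple bond C5-C9 of the alkyne ends as a double bond in the product, and C4-N3 drops to a single bond. C5 carries a methyl group and C9 the trifluoromethyl group. On the diazo compound, C4 carries a methyl group and one hydrogen, and N2 is the terminal nitrogen. The new ring of the product runs C4, N3, N2, C9, C5, so it has five atoms.

As drawn, from left to right, this step is a 1,3-dipolar cycloaddition of a diazo compound to an alkyne.

The structures tell me what connects to what, and they give me no energy. The saddle point and the minima on both sides were optimised at B3LYP-D3(BJ)/def2-SVP, and at the saddle point the reacting atoms form a ring of five atoms. Every other level used for this step is a single point on those geometries. How high is the barrier? How much does that number depend on the level written beside it? And how much energy does the whole step release?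

Unless something else is named, barriers are counted from the separated molecules and given in electronic energy, in the gas phase, at B3LYP-D3(BJ)/def2-SVP. For the barrier, the calculation begins with a barrier of 9.8 kcal/mol at B3LYP-D3(BJ)/def2-SVP in the gas phase, in electronic energy, above the separated molecules. The next single point brings a barrier of 15.2 kcal/mol at B3LYP/6-31G(d)//B3LYP-D3(BJ)/def2-SVP in the gas phase, in electronic energy, above the separated molecules. The third level comes to a barrier of 12.4 kcal/mol at ωB97M-V/def2-TZVP//B3LYP-D3(BJ)/def2-SVP in the gas phase, in electronic energy, above the separated molecules.

Now the whole step, from the two starting molecules to the ring. The geometry's own level has a reaction energy of -57.0 kcal/mol at B3LYP-D3(BJ)/def2-SVP in the gas phase, in electronic energy, between the separate, relaxed molecules of the two sides. Next in line stands a reaction energy of -53.5 kcal/mol at B3LYP/6-31G(d)//B3LYP-D3(BJ)/def2-SVP in the gas phase, in electronic energy, between the separate, relaxed molecules of the two sides. The third entry is a reaction energy of -60.2 kcal/mol at ωB97M-V/def2-TZVP//B3LYP-D3(BJ)/def2-SVP in the gas phase, in electronic energy, between the separate, relaxed molecules of the two sides.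

How far does each single-point barrier lie from the one at the geometry's own level? With B3LYP-D3(BJ)/def2-SVP as the reference, B3LYP/6-31G(d)//B3LYP-D3(BJ)/def2-SVP gives a barrier, counted from the separated molecules, that is 5.4 kcal/mol higher, in electronic energy in the gas phase. Taking the other single point, with B3LYP-D3(BJ)/def2-SVP as the reference, ωB97M-V/def2-TZVP//B3LYP-D3(BJ)/def2-SVP gives a barrier, counted from the separated molecules, that is 2.6 kcal/mol higher, in electronic energy in the gas phase.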